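The bonds that have to change in `Cc1ccc(-c2ccc(-[c:2]3[n:8][n:6][n:1](C)[n:3]3)o2)cc1>>Cc1ccc(-c2ccc([C:2]#[N+:3][N-:1]C)o2)cc1.[N:8]#[N:6]` are C2-N8 and N1-N6: both have to break, and the drawing makes no bond between atoms that were apart. As drawn, from left to right, this step is a loss of dinitrogen from a 2,5-disubstituted tetrazole to a nitrile imine. The reactant `Cc1ccc(-c2ccc(-[c:2]3[n:8][n:6][n:1](C)[n:3]3)o2)cc1` is built from three rings in a row. At one end stands a benzene ring with a methyl group para to its link to the furan. That link goes to one of the two carbons next to the furan oxygen, and the other such carbon carries the five-membered ring of four nitrogens and one carbon. The one carbon of that ring, C2, is bonded to the furan, to N8 and to N3. Going round from N8, the ring runs on to N6, then N1, then N3, which closes back on C2. N1 is the one ring nitrogen with a substituent, a methyl group. Cutting C2-N8 and N1-N6 takes the adjacent pair N8 and N6 out of the ring as a unit. That pair leaves as dinitrogen, `[N:8]#[N:6]`, with N6-N8 now a triple bond. What remains is the open chain `C[N-:1][N+:3]#[C:2]c1ccc(-c2ccc(C)cc2)o1`: C2 has a triple bond to N3, which carries a formal positive charge, and N1 ends the chain with a formal negative charge beside its methyl group. The two formal charges cancel, and the step makes two neutral molecules from one.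

Geometries from B3LYP-D3(BJ)/def2-SVP; on them electronic energies in the gas phase, barriers from the minimum at the reactant end of the path. Between M06-2X/def2-TZVP and ωB97M-V/def2-TZVP this step's barrier moves by +0.8 kcal/mol: from 50.4 kcal/mol to 51.2 kcal/mol. In its class, 64 steps computed alike, the same change comes to +1.3 kcal/mol in the median and to between +0.8 kcal/mol and +1.4 kcal/mol in eight of ten: this step lies at the lower edge of that span. Take the barrier at M06-2X/def2-TZVP of a next step computed alike and add the median of its class; the barrier at ωB97M-V/def2-TZVP should lie within 0.5 kcal/mol of that: the sum lay that near in eight of ten or more of the steps counted. If nothing is added, this step's barrier at M06-2X/def2-TZVP is 0.8 kcal/mol off the one at ωB97M-V/def2-TZVP; the sum with the median, 51.7 kcal/mol, is 0.5 kcal/mol off, within the allowance. This step is itself among the 64 steps counted.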